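`C[N+:8](=[CH2:6])[CH-:4]/[CH:5]=[C:2](/c1ccccc1)[CH3:10]`

H10-C6 has to form and H10-C10 has to break in this reaction: `C[N+:8](=[CH2:6])[CH-:4]/[CH:5]=[C:2](/c1ccccc1)[CH3:10]>>C[N:8]([CH3:6])/[CH:4]=[CH:5]\[C:2](c1ccccc1)=[CH2:10]`. The step drawn here, read from left to right, is a [1,6] shift of hydrogen from a methyl group, cis to the dipole on the far carbon of the vinyl group, to the methylene end of a vinyl azomethine ylide, giving an N-methyl-1-aminodiene. The reactant has a formal positive charge on N8 and a formal negative charge on C4. N8 bears a methyl group, a double bond to the methylene carbon C6 and a single bond to C4. C4 has one hydrogen and is joined to C5, and C5 has one hydrogen and a double bond to C2. C2 bears the phenyl group and the methyl carbon C10, and H10 is one of the three hydrogens on C10. Counted along the chain C10, C2, C5, C4, N8, C6, the two carbons that trade H10 stand at its two ends. In the product, C6 is a new methyl group on N8 and holds the former H10. N8-C6 drops to a single bond, C5-C4 rises to a double bond, C2-C5 drops to a single bond and C10-C2 rises to a double bond. C10 is now a methylene end, and N8 and C4 are formally neutral. Counted from the reactant at its lowest located minimum: electronic energies, gas phase, geometries from B3LYP-D3(BJ)/def2-SVP throughout. -1.1 kcal/mol: by so much this step's barrier moves from M06-2X/def2-TZVP, 8.5 kcal/mol, to ωB97M-V/def2-TZVP, 7.4 kcal/mol. That move has a median of -0.6 kcal/mol in its class (127 steps computed alike) and runs from -1.2 kcal/mol to 0.0 kcal/mol in eight of ten: this step lies inside that span. The barrier at ωB97M-V/def2-TZVP of a next step computed alike is estimated by its barrier at M06-2X/def2-TZVP with the class's median added, give or take 0.6 kcal/mol: no fewer than eight of ten counted steps lay within the allowance. Taken as it is, this step's barrier at M06-2X/def2-TZVP misses the one at ωB97M-V/def2-TZVP by 1.1 kcal/mol; once the median is added the distance is 0.5 kcal/mol (the sum: 7.9 kcal/mol): within the allowance. The 127 steps counted include this step.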